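The bonds to be made and broken can be read off `NC[CH:4]([OH:8])[CH2:7]O.[NH:1]=[CH2:3]>>NC[CH:4]=[O:8].O[CH2:7][CH2:3][NH2:1]`: C7-C3 and N1-H8 form, while C7-C4 and H8-O8 break. A class means here the same pattern of bonds that form, break or change their order, between the same elements; its members are steps of two public data sets, computed anew. The first molecule is an amino diol built on a chain of three carbons. Its middle carbon, C4, carries one hydrogen, the hydroxyl oxygen O8 with its hydrogen H8, an aminomethyl group and the methylene carbon C7. C7 bears a second hydroxyl group, whose oxygen carries no label; the amino group of the aminomethyl arm carries none either, and neither group has a bond on the list of changes. The second molecule is methanimine, in which the methylene carbon C3 is doubly bonded to the nitrogen N1, and N1 carries one hydrogen. The bond C7-C4 is a carbon-carbon single bond of the chain, and H8-O8 is the hydroxyl bond on C4. In this one step, C7 passes with its hydroxyl group from C4 to C3, and H8 passes from O8 to N1. C4-O8 rises to a double bond, and C3-N1 drops to a single bond. At the saddle point the reacting atoms form a ring of six atoms, running through C4, C7, C3, N1, H8 and O8 and back to C4. Two open-chain molecules result. One is aminoacetaldehyde, in which C4 is now an aldehyde carbon bearing the aminomethyl group. The other is an amino alcohol, whose new C7-C3 bond joins a hydroxyl-bearing methylene carbon to a methylene carbon bearing N1, now a primary amino nitrogen with the former H8 as one of its two hydrogens. Counted from the separated molecules: electronic energies, gas phase, geometries from B3LYP-D3(BJ)/def2-SVP throughout. This step's barrier is 54.2 kcal/mol at B3LYP/def2-SVP and 48.2 kcal/mol at B3LYP-D3(BJ)/def2-SVP: it moves by -6.0 kcal/mol. The 130 steps of its class computed alike show -6.7 kcal/mol in the median for that change, eight of ten between -8.1 kcal/mol and -5.5 kcal/mol: this step lies inside that span. Add the class's median to a barrier at B3LYP/def2-SVP: in eight of ten or more of these steps the sum lay within 1.4 kcal/mol of the barrier at B3LYP-D3(BJ)/def2-SVP; on a next step of the class allow for as much. On this step itself 54.2 kcal/mol with the median added gives 47.5 kcal/mol, 0.7 kcal/mol from the 48.2 kcal/mol at B3LYP-D3(BJ)/def2-SVP: within that allowance; taken as it is, the barrier at B3LYP/def2-SVP misses that at B3LYP-D3(BJ)/def2-SVP by 6.0 kcal/mol; this step is itself among the 130 steps counted.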